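The groups on and next to the reacting atoms can be read from the drawing: `C[C:3]#[N+:5][CH2-:2].C[C:4](C=O)=[CH2:8]>>C[C:3]1=[N:5][CH2:2][C@@:4](C)(C=O)[CH2:8]1`. The step drawn here, read from left to right, is a 1,3-dipolar cycloaddition of a nitrile ylide to an alkene. The ylide `[CH2-:2][N+:5]#[C:3]C` carries a methyl group on C3 and ends in an unsubstituted methylene carbon, C2, which bears the formal negative charge; the formal positive charge stands on N5. The alkene `[CH2:8]=[C:4](C)C=O` has a terminal methylene carbon, C8, while its other alkene carbon, C4, bears a methyl group and an aldehyde group. The product `C[C:3]1=[N:5][CH2:2][C@@:4](C)(C=O)[CH2:8]1` is a neutral five-membered ring that contains one nitrogen atom. Two bonds form: C3-C8 joins the methyl-bearing ylide carbon to the methylene end of the alkene, and C2-C4 joins the methylene end of the ylide to the substituted alkene carbon. C8-C4 drops to a single bond. The carbon-nitrogen triple bond of the ylide appears as a double bond in the ring, and the formal charges are gone. C4 becomes a quaternary carbon, drawn as a stereocentre with one defined configuration. Each reaction energy is the difference between the separate, relaxed molecules of the two sides: what the product side has, less what the reactant side has; the geometries, the harmonic frequencies and the energies all come from one level, B3LYP-D3(BJ)/def2-SVP in the gas phase; throughout this class two molecules become one. In electronic energy the reaction energy is -67.4 kcal/mol, with zero-point energy -61.9 kcal/mol: this step's correction comes to +5.5 kcal/mol. Every vibration keeps some energy even at absolute zero, its zero-point energy; one molecule made from two has more vibrations than the two had together. Taking every class together, over 22,029 computed steps in which two molecules become one, none larger than 28 non-hydrogen atoms, the corrections centre on a median of +4.5 kcal/mol, with four in five between +3.4 kcal/mol and +5.6 kcal/mol; a step of an unknown class can go by this: add 4.5 kcal/mol to its electronic reaction energy, give or take 1.1 kcal/mol. That margin comes from the classes counted, most of them cycloadditions, and holds less often outside them. +6.1 kcal/mol is the median correction of 262 counted steps of this one class; four in five of them lie from +5.6 kcal/mol to +6.6 kcal/mol; the step told here stands under that range. With the class known, add 6.1 kcal/mol to a further step's electronic reaction energy to get the one with zero-point energy, with a margin of 0.5 kcal/mol (how far that range reaches from its median); it is the correction's spread that the margin measures: how accurate the reaction energy is at this level is another matter. The coarser rule, worked on this step, gives -62.9 kcal/mol where the calculation has -61.9 kcal/mol: 1.0 kcal/mol apart, inside the coarser rule's margin of 1.1 kcal/mol. With the class's median instead, -67.4 kcal/mol plus 6.1 kcal/mol makes -61.3 kcal/mol, 0.6 kcal/mol away from the computed -61.9 kcal/mol, outside the class's margin of 0.5 kcal/mol; of the two the class's rule lands nearer. This step's electronic reaction energy is better taken from ωB97M-V/def2-TZVP, which on the same geometries gives -75.0 kcal/mol.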